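`[CH:1]#[N+:8][O-:2].CC[C:5]#[C:6]C>>CC[c:5]1[o:2][n:8][cH:1][c:6]1C`

`Br[C:1]#[N+:8][O-:2].CC[C:5]#[C:6]C>>CC[c:5]1[o:2][n:8][c:1](Br)[c:6]1C`

Each of the two reactions drawn here, read from left to right, is a 1,3-dipolar cycloaddition of a nitrile oxide to an alkyne.

Same in both: the alkyne partner, with its triple bond between C5 and C6, an ethyl group on C5 and a methyl group on C6, and the nitrile oxide chain C1, N8, O2, with a positive formal charge on N8 and a negative one on O2. Two bonds form in each reaction, C1-C6 and O2-C5. No bond breaks as drawn; C1-N8 and C6-C5 are triple bonds in the reactants and end up as ring bonds. The one changed group sits directly on C1, a reacting atom that gains a bond: the hydrogen member has a hydrogen there, the bromo member a bromine. Each product is an isoxazole, a five-membered ring running O2, N8, C1, C6, C5, and the group on C1 stays in place on that ring.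

At 1.0 kcal/mol or less a gap counts as too close to call; either member's barrier starts from the separated molecules; the barriers are given at B3LYP-D3(BJ)/def2-SVP, in the gas phase, all of them; both kinds of energy are computed on one set of geometries, optimised at B3LYP-D3(BJ)/def2-SVP, with the harmonic frequencies from there; the zero-point-corrected energy is the electronic energy plus the zero-point energy of the harmonic vibrations.

In electronic energy one finds a barrier of 13.6 kcal/mol for the hydrogen member and of 8.6 kcal/mol for the bromo member; the gap is 5.0 kcal/mol, and the lower barrier is the bromo member's.

In the zero-point-corrected energy the barrier is 14.9 kcal/mol for the hydrogen member and 9.2 kcal/mol for the bromo member: the bromo member has the lower barrier, by 5.7 kcal/mol.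

From electronic energy to the zero-point-corrected energy the hydrogen member's barrier moves by +1.3 kcal/mol and the bromo member's by +0.6 kcal/mol; the bromo member's barrier less the hydrogen member's makes a gap of -5.0 kcal/mol before the change and of -5.7 kcal/mol after, a move of 0.7 kcal/mol.

With 182 pairs of 139 reactions of this class counted, a gap moves by 0.1 kcal/mol in the median where a barrier moves by 0.6 kcal/mol (sizes alone), and by 0.3 kcal/mol or less in eight pairs of ten; among the 99 pairs with a called gap in electronic energy the order is the same in the zero-point-corrected energy for 97, the other way round for none and too close to call for 2; the count takes in this pair too.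

When a further pair of the class is taken up, the estimate of the gap in the zero-point-corrected energy is the gap in electronic energy, to within 0.3 kcal/mol in eight cases of ten; a barrier by itself moves by 0.6 kcal/mol in the median, at least twice as far as a gap (0.1 kcal/mol); these numbers leave aside how near the harmonic treatment comes to the truth.

Worked on this pair: a move of 0.7 kcal/mol, beyond the allowance of 0.3 kcal/mol; the pair's order holds: the bromo member has the lower barrier in electronic energy and in the zero-point-corrected energy.

How often such an estimate holds was counted on some computed cases of the class; for further cases it may hold less often.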